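`COC(=O)C[n:6]1[n:8][n:5][c:1](C)[n:2]1`

Substituents, read straight off the drawing. C1, the one ring carbon, carries a methyl group. N6 carries a methylene group, and that methylene is bonded to the carbonyl carbon of a methyl ester, which puts the ester group one atom away from the ring. The other ring atoms, N8, N5 and N2, carry no substituent. With labels the reactant is `COC(=O)C[n:6]1[n:8][n:5][c:1](C)[n:2]1`; plain, it is `COC(=O)Cn1nnc(C)n1`.

The ring has five members: four nitrogens and one carbon. Going round it: N6, N8, N5, C1, N2, back to N6. C1 and N6 are separated by N2 on one side, and by N8 and N5 on the other.

The step opens the ring in two places: C1-N5 breaks and N6-N8 breaks. N8 and N5 come away as one unit, still bonded to each other, and N8-N5 rises to a triple bond. That unit is dinitrogen, `N#N`. The three remaining ring atoms stay connected as a chain running from N6 through N2 to C1, and in this chain C1-N2 rises to a triple bond.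

The organic product is `COC(=O)C[N-:6][N+:2]#[C:1]C`, or plain `CC#[N+][N-]CC(=O)OC`. It is an open chain, neutral overall, with formal charges on two neighbouring atoms: plus on N2, minus on N6.

Now where the groups end up. The methyl group stays on C1, which is the triply bonded carbon at the end of the chain. The methylene stays on N6, the negatively charged nitrogen, and the ester group is still attached to that methylene, drawn unchanged. All four bonds that change lie inside the old ring.

A card of this reaction's class is counted over 39 reactions that we have computed ourselves, each with a path that joins its two ends; each is, as drawn, a loss of dinitrogen from a 2,5-disubstituted tetrazole to a nitrile imine; all of them have an acceptor group, an alkyl group or a substituted alkyl group as their varied group. Energies are electronic energies at ωB97M-V/def2-TZVP//B3LYP-D3(BJ)/def2-SVP in the gas phase; a barrier counts from the minimum at the reactant end of the path. Eight of ten barriers of the card lie between 45.7 kcal/mol and 52.9 kcal/mol; the median is 51.5 kcal/mol. How far such an estimate carries, the members show: left out in turn and given the median of the others, they are missed by 2.3 kcal/mol on the mean; for 79% of them the estimate lies within two kcal/mol. Left out in its turn, this reaction is given 51.5 kcal/mol. Its calculated barrier is 48.3 kcal/mol. Against the card's middle eight tenths this barrier lies inside the span. The estimate is 3.2 kcal/mol too high; this miss is larger than the card's mean error, 2.3 kcal/mol. At the saddle point, C1-N5: between 1.78 Å and 1.83 Å in eight of ten of the card's reactions, 1.81 Å by the card's estimate, 1.83 Å in the calculation; N6-N8: between 2.13 Å and 2.26 Å in eight of ten of the card's reactions, 2.16 Å by the card's estimate, 2.14 Å in the calculation. As judged by how far its bonds have changed, the saddle point is late.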